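The ring of six atoms in which the bonds change belongs to the saddle point of this step: `N#Cc1ccc(/[CH:5]=[CH:3]/[CH2:4][O:6][C:2]#[N:7])cc1>>N#Cc1ccc([C@@H:5]([N:7]=[C:2]=[O:6])[CH:3]=[CH2:4])cc1`. Its members are N7, C2, O6, C4, C3 and C5. Read along the reactant `[N:7]#[C:2][O:6][CH2:4]/[CH:3]=[CH:5]/c1ccc(C#N)cc1`, these atoms form an open chain. N7 is the terminal nitrogen of the cyanate group and is triply bonded to C2. C2 is joined by a single bond to O6, O6 is joined to the methylene carbon C4, and C4 is joined to C3. C3 carries a double bond to C5, and C5 bears the cyanophenyl group, with the cyano group at the para position of its ring. The two ends of the chain are N7 and C5, and these are the atoms that meet: N7-C5 forms. Midway along the chain, O6-C4 breaks. The product is `[CH2:4]=[CH:3][C@H:5]([N:7]=[C:2]=[O:6])c1ccc(C#N)cc1`, in which C5 carries the nitrogen of an isocyanate group, and C2 stands between N7 and O6 with a double bond to each. Within that group, N7-C2 drops to a double bond and C2-O6 rises to a double bond. In the carbon portion, C3-C5 drops to a single bond and C4-C3 rises to a double bond, which leaves a terminal vinyl group. C5 ends with four different substituents: hydrogen, the cyanophenyl group, the nitrogen and the vinyl group. It is a stereocentre as drawn. The cyanophenyl group stands unchanged in both structures.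

Each number in a solvent rests on single points at the gas-phase geometries, in electronic energy at B3LYP-D3(BJ)/def2-SVP, and is set against the gas phase; the barrier is counted from the minimum at the reactant end of the path; up to 0.5 kcal/mol counts as about the same. The calculation finds a barrier of 13.6 kcal/mol in the gas phase. In the conductor-like model acetonitrile lowers the barrier by 1.0 kcal/mol and toluene lowers it by 0.5 kcal/mol: the second counts as about the same as in the gas phase. In SMD acetonitrile lowers the barrier by 1.4 kcal/mol and toluene lowers it by 0.6 kcal/mol. For each solvent the two continuum models, the conductor-like one and SMD, give barriers within 0.5 kcal/mol of each other. The charges are IAO charges. The labelled atoms are the cyanate nitrogen N7, its carbon C2, its oxygen O6 and the three carbons C4, C3 and C5 of the allyl unit; at them N7-C5 forms, O6-C4 breaks, C2-O6 rises to a double bond, C4-C3 rises to a double bond, N7-C2 drops to a double bond and C3-C5 drops to a single bond. Signs aside, the labelled atoms bear 0.27 e more charge at the transition state than at the reactant end of the path. Of every 100 steps computed alike whose labelled atoms bear over 0.10 e more charge, signs aside, at the transition state, acetonitrile in the conductor-like model lowers the barrier in 64, leaves it about the same in 20 and raises it in 16: this step is one of the 64 with the lower barrier; in SMD acetonitrile lowers this step's barrier.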